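The reactant `C=[C:5]1[O:2][C:4](=O)[C@:1]1(C)C(=O)OCC` contains a four-membered ring closed by one oxygen atom. In that ring, C1 is a quaternary carbon that carries a methyl group and the ethyl ester group. One neighbour of C1, namely C4, bears the ring carbonyl oxygen and is bonded to O2. The other neighbour, C5, bears a methylene end and is also bonded to O2. As drawn, the step runs `C=[C:5]1[O:2][C:4](=O)[C@:1]1(C)C(=O)OCC>>C=[C:5]=[O:2].CCOC(=O)[C:1](C)=[C:4]=O`. As drawn, from left to right, this step is a [2+2] cycloreversion of a 4-alkylidene beta-lactone to two ketenes. The bonds C1-C5 and C4-O2 break. C1-C4 rises to a double bond, and O2-C5 rises to a double bond. The product `C=[C:5]=[O:2]` keeps C5, O2 and the methylene end, while `CCOC(=O)[C:1](C)=[C:4]=O` keeps C1, C4, the methyl group and the ester group. How high is the saddle point between the ring and these two fragments? And how does the figure change with the kind of energy and the place where the count starts?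

The level is ωB97M-V/def2-TZVP//B3LYP-D3(BJ)/def2-SVP in the gas phase and the energies are given in electronic energy, unless something else is named; a barrier is counted from the reactant at its lowest located minimum. Bare electronic energy comes first: the calculation gives a barrier of 49.3 kcal/mol in electronic energy above the reactant at its lowest located minimum at ωB97M-V/def2-TZVP//B3LYP-D3(BJ)/def2-SVP in the gas phase. Zero-point energy is the vibrational energy that a molecule retains even in its lowest vibrational state. With that term, the step has a barrier of 46.3 kcal/mol in electronic energy with zero-point energy above the reactant at its lowest located minimum at ωB97M-V/def2-TZVP//B3LYP-D3(BJ)/def2-SVP in the gas phase. Going from electronic energy to electronic energy with zero-point energy at B3LYP-D3(BJ)/def2-SVP in the gas phase lowers the barrier, counted from the reactant at its lowest located minimum, by 3.0 kcal/mol. Enthalpy is the next kind, with a barrier of 46.8 kcal/mol in enthalpy above the reactant at its lowest located minimum at ωB97M-V/def2-TZVP//B3LYP-D3(BJ)/def2-SVP in the gas phase. Going from electronic energy to enthalpy at B3LYP-D3(BJ)/def2-SVP in the gas phase lowers the barrier, counted from the reactant at its lowest located minimum, by 2.5 kcal/mol. Free energy then gives a barrier of 45.8 kcal/mol in free energy (harmonic, 1 atm) above the reactant at its lowest located minimum at ωB97M-V/def2-TZVP//B3LYP-D3(BJ)/def2-SVP in the gas phase. Going from electronic energy to free energy (harmonic, 1 atm) at B3LYP-D3(BJ)/def2-SVP in the gas phase lowers the barrier, counted from the reactant at its lowest located minimum, by 3.5 kcal/mol. What does the treatment of the low vibrational modes do? The alternative treatment gives a barrier of 45.9 kcal/mol in free energy (low modes after Grimme, 1 atm) above the reactant at its lowest located minimum at ωB97M-V/def2-TZVP//B3LYP-D3(BJ)/def2-SVP in the gas phase. Going from electronic energy to free energy (low modes after Grimme, 1 atm) at B3LYP-D3(BJ)/def2-SVP in the gas phase lowers the barrier, counted from the reactant at its lowest located minimum, by 3.4 kcal/mol. The change of standard state gives a barrier of 45.8 kcal/mol in free energy (harmonic, 1 M) above the reactant at its lowest located minimum at ωB97M-V/def2-TZVP//B3LYP-D3(BJ)/def2-SVP in the gas phase and a barrier of 45.9 kcal/mol in free energy (low modes after Grimme, 1 M) above the reactant at its lowest located minimum at ωB97M-V/def2-TZVP//B3LYP-D3(BJ)/def2-SVP in the gas phase.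

From where is the barrier counted? The count can also start at the end of the path itself, and this zero gives a barrier of 49.3 kcal/mol in electronic energy above the minimum at the reactant end of the path at ωB97M-V/def2-TZVP//B3LYP-D3(BJ)/def2-SVP in the gas phase.

Where does the step lead? The step ends with a reaction energy of 17.7 kcal/mol in electronic energy between the minima at the two ends of the path at ωB97M-V/def2-TZVP//B3LYP-D3(BJ)/def2-SVP in the gas phase. It also carries a reaction energy of 14.9 kcal/mol in electronic energy between the minima at the two ends of the path at B3LYP-D3(BJ)/def2-SVP in the gas phase.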